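Student: Which bonds have to be broken or made, atom by atom, in `CC[O:3][C@@:5]1(COC(C)C)[N:8]=[N:7]1>>CC[O:3][C:5]COC(C)C.[N:8]#[N:7]`?

Tutor: Two bonds have to break, C5-N8 and C5-N7. The step drawn here, read from left to right, is a loss of dinitrogen from a diazirine to a carbene. The reactant, `CC[O:3][C:5]1(COC(C)C)[N:8]=[N:7]1`, holds a three-membered ring made of C5, N7 and N8, with a double bond drawn between the two nitrogens. C5 is the one carbon of that ring, and beyond the nitrogens it carries two substituents: an ethoxy group, attached through O3, and a methylene group, whose carbon is joined to an oxygen that bears an isopropyl group. No new bond is drawn between any of the labelled atoms. Two products stand on the right of the arrow. In the dinitrogen, `[N:8]#[N:7]`, N8-N7 rises to a triple bond. The other product, `CC[O:3][C:5]COC(C)C`, is the carbene, in which C5 is bonded to two atoms, O3 and the methylene carbon.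

Nothing was optimised in a solvent model: the gas-phase geometries are kept, and the energy in such a model is computed on them as they are; each barrier stands above the reactant at its lowest located minimum; all barriers rest on electronic energies from B3LYP-D3(BJ)/def2-SVP. In a conductor-like polarizable continuum model of acetonitrile this step's barrier is 25.1 kcal/mol; in the SMD (solvation model based on density) continuum model of acetonitrile it is 25.4 kcal/mol; that makes a shift of +0.3 kcal/mol. In the class as counted, 105 steps, the shifts centre on a median of +0.6 kcal/mol, with eight of ten inside +0.1 kcal/mol to +1.0 kcal/mol; this step belongs to those counted and lies within that span. If a further step of this class is in question, add 0.6 kcal/mol to its barrier in the conductor-like model of acetonitrile to estimate the one in the SMD model of acetonitrile, the margin being 0.5 kcal/mol (so far does the span reach from its median); the margin is as wide as the shift scatters in the class and says nothing of a model's accuracy; with 0.5 kcal/mol of margin on 0.6 kcal/mol, eight cases of ten share the sign of the shift, while its size runs from +0.1 kcal/mol to +1.0 kcal/mol. On the present step 25.1 kcal/mol plus 0.6 kcal/mol comes out at 25.7 kcal/mol, and the calculation in the SMD model of acetonitrile has 25.4 kcal/mol; the gap, 0.3 kcal/mol, lies inside the margin; with nothing added the gap would be the same, 0.3 kcal/mol.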